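Notes to self on the methane loss from `CC(C)NC(C)(N)N`. The forecaster thought at once of a thermal fragmentation that should expel methane from the carbon bearing the two amino groups. Before going through its reasoning, here is what the drawn structures say, `C[CH:9](C)[NH:8][C:1](N)(N)[CH3:4]>>C[C:9](C)=[NH+:8][C-:1](N)N.[CH4:4]`. In the reactant, C1 carries two amino groups, the methyl carbon C4 and the nitrogen N8. N8 is bonded to C9, and C9 holds two methyl groups and H9. In the products, the former H9 sits on C4 as methane, `[CH4:4]`, and what remains is `C[C:9](C)=[NH+:8][C-:1](N)N`, drawn with a formal positive charge on N8 and a formal negative charge on C1. So C4-H9 forms, C1-C4 breaks and C9-H9 breaks. The reacting atoms C9, N8, C1, C4 and H9 make a ring of five atoms at the saddle point.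

Now the forecast. The forecaster reasoned that the larger product is a charge-separated species in the gas phase, and it reasoned that such a product should lie strongly above the closed-shell reactant. It thought that the amino groups on C1 would help only partly with the negative charge growing there. It thought likewise that the methyl groups on C9 and the nitrogen lone pair would only partly pay for the departure of H9 as a hydride-like unit. The forecaster argued that breaking a carbon-carbon single bond while separating charge should demand a very large barrier, since no conjugated product would pay the cost back. The forecaster inferred that a transition state before so costly a product should look like that product. It therefore expected a late transition state, with the bond from C1 to the methyl carbon largely gone and with H9 pulled out from C9 toward C4.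

Next, the calculation, geometry before energies. The saddle point shows C4-H9 at 1.47 Å and C1-C4 at 2.70 Å and C9-H9 at 1.36 Å at the transition state. A note on definitions for what comes next: bond orders are Wiberg bond orders in the IAO basis and charges are IAO charges, at B3LYP-D3(BJ)/def2-SVP on the data set's geometries. The calculation gives a bond order of 0.19 for C1-C4 at the transition state and a bond order of 0.49 for C9-H9. For the new bond to hydrogen it gives a bond order of 0.46 for C4-H9. The bond between C1 and N8 is drawn single on both sides, and the calculation gives a bond order of 1.30 for C1-N8. On how far each has come: C1-C4 stands at 80% of its change in bond order, and C9-H9 stands at 47% of its change in bond order. For the forming bond, C4-H9 stands at 47% of its change in bond order. On the average, the three forming and breaking bonds have made 58% of their change in bond order on average. The calculation also gives a synchronicity of 0.81 at the transition state. For the charges, the methyl group that leaves appears as C4 with a charge of -0.67 e at the transition state, next to C1 with a charge of 0.32 e.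

Now the energies, and the convention for them: energies are given in electronic energy at B3LYP-D3/TZVP in the gas phase, unless something else is named, and a barrier is counted from the reactant as the data set optimised it on its own. The saddle point and the energies, at B3LYP-D3/TZVP, come from the RGD1 data set, which assigned the saddle point to this reaction with a trained classifier and reports no path followed from it at a DFT level; ours, on the data set's geometries, are the bond orders and charges, at B3LYP-D3(BJ)/def2-SVP. The calculation gives a barrier in electronic energy at B3LYP-D3/TZVP in the gas phase (above the reactant as the data set optimised it on its own) that comes to 69.9 kcal/mol. For the two sides it gives a 45.7 kcal/mol reaction energy in electronic energy at B3LYP-D3/TZVP in the gas phase (between the molecules of the two sides, each as the data set optimised it on its own). The way back from methane and its partner has a reverse barrier in electronic energy at B3LYP-D3/TZVP in the gas phase (above the separate products, each as the data set optimised it on its own) that comes to 24.1 kcal/mol.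

Item by item, then. On the barrier: the blind forecast of 70.0 kcal/mol for the barrier in electronic energy at B3LYP-D3/TZVP in the gas phase (above the reactant as the data set optimised it on its own) lies 0.1 kcal/mol over the calculated value and counts as a hit. On the bond from C9 to hydrogen: the blind forecast of 1.40 Å for C9-H9 at the transition state is 0.04 Å longer than the calculated value and counts as a hit. On the carbon-carbon bond: the forecast of 2.20 Å for C1-C4 is 0.50 Å shorter than the calculated value. On the position of the saddle point: the blind forecast that the transition state would be late does not hold: this is a central transition state.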